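Carbon-carbon bond formation, paired with cleavage at palladium, defines this step: `[Pd+:3]<-1<-2([c:5]3ccc4c([C@](CC=C)(OC(=O)N4)C(F)(F)F)c3)(<-[P:2](C)(CC[P:4]2(C)C)C)<-[CH2:6]=[CH:1]1C(OC)=O>>[Pd+:3]<-12<-3(<-[c:5]4(cc5[C@](CC=C)(OC(=O)Nc5c[cH]14)C(F)(F)F)[CH2:6][C@H:1]2C(=O)OC)<-[P:2](C)(C)CC[P:4]3(C)C`. In the drawing C5-C6 forms while Pd3-C6 breaks, Pd3-C5 loosens, Pd3-C1 goes from dative to single and C1-C6 drops to a single bond. What happens here is the shift of an aryl carbon from cationic palladium to a bound alkene. An arrow in the drawing marks a ligand atom that lends electrons to the metal, and neighbouring carbons with arrows are held side-on as one unit. Both energies and geometries were taken from a neural network potential named OrbMol v2.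

In the starting drawing, Pd3 holds the aryl ring through C5 and the alkene through C1 and C6. In the starting complex Pd3 carries bis(dimethylphosphino)ethane. The alkene carries a methyl ester on C1, and C6 is its terminal methylene carbon. The aryl ring is fused to a cyclic carbamate, whose quaternary stereocentre bears a trifluoromethyl group and an allyl group. The allyl alkene stays off the metal in both drawings. The whole holds one positive charge overall, and the counterion was left out.

The drawing leaves several matters open. How does the bound alkene lie relative to the other ligands as the step begins? The alkene starts near the plane of the other ligands, so no turn from an upright form is in the barrier. What lies across Pd3 from each metal-bound carbon? On Pd3, C5 lies opposite P4 at the start and C1 opposite P2 at the end, and no rearranged form was examined. How does the moved ring stay attached once C6 has left the metal? At the end the ring that moved is held side-on by Pd3, through C5 and a neighbouring carbon, drawn as two arrows.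

How far do the reacting atoms travel along the path? The new carbon-carbon bond comes first. C5-C6 runs from 2.75 Å in the starting form to 2.05 Å at the top of the barrier and to 1.52 Å in the final form. The contacts to the metal follow. In the starting form Pd3-C5 is 2.06 Å, at the top of the barrier 2.13 Å. Pd3-C6 passes from 2.35 Å in the starting form to 2.33 Å at the top of the barrier and to 2.75 Å in the final form. Pd3-C1 goes from 2.15 Å at the top of the barrier to 2.09 Å in the final form. The former alkene carbons complete the reacting core. At the top of the barrier C1-C6 reads 1.42 Å; it is 1.36 Å in the starting form and 1.53 Å in the final form. What happens at the phosphorus atoms of the chelate? In the starting form Pd3-P4 is 2.36 Å, at the top of the barrier 2.30 Å, in the final form 2.24 Å. In the starting form Pd3-P2 is 2.26 Å, at the top of the barrier 2.29 Å, in the final form 2.36 Å. OrbMol v2 approximates ωB97M-V/def2-TZVPD, and a small network trained at this level on like steps corrected the electronic energies. The chelate bite is the last geometric feature to read. In the starting form the angle P4-Pd3-P2 is 85°, at the top of the barrier 85°, in the final form 86°. The scale is gas-phase electronic energy, from the starting form.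

The path from the starting form passes through a saddle point 6.9 kcal/mol above the start. The path was traced from a single initial conformer. Counted from the start, the final form is 18.9 kcal/mol lower. The final form then faces a return barrier of 25.8 kcal/mol. Just this one step of the cycle was calculated.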